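`C=C[C:5]#[N+:8][O-:6].CO/[CH:1]=[CH:7]/[N+](=O)[O-]>>C=C[C:5]1=[N:8][O:6][C@@H:1](OC)[C@@H:7]1[N+](=O)[O-]`

`C=C[C:5]#[N+:8][O-:6].CC(C)/[CH:1]=[CH:7]/[N+](=O)[O-]>>C=C[C:5]1=[N:8][O:6][C@H:1](C(C)C)[C@H:7]1[N+](=O)[O-]`

The two reactions drawn here belong to one class: read from left to right, each is a 1,3-dipolar cycloaddition of a nitrile oxide to an alkene.

Same in the methoxy member and the isopropyl member: the nitrile oxide `C=C[C:5]#[N+:8][O-:6]`, with a vinyl group on C5, C5 triply bonded to N8, and N8 carrying O6, formal plus on the nitrogen and formal minus on the oxygen. Same too: the core of the alkene, C7 and C1 joined by a double bond, a nitro group on C7 and one hydrogen on each of those two carbons. The bond changes as drawn are also shared: C5-C7 forms and O6-C1 forms, so two bonds form and none breaks. C7-C1 drops to a single bond, and C5-N8 goes from triple to double as drawn. The one group that changes sits on C1: a methoxy group in the methoxy member, bonded through its oxygen, and an isopropyl group in the isopropyl member, bonded through its central carbon. C1 is itself a reacting atom, the one that gains the bond to O6. Each product is a five-membered ring of C5, N8, O6, C1 and C7: the vinyl group stays on C5, now doubly bonded to N8, the nitro group stays on C7, and the changed group stays on C1, beside the ring oxygen O6.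

Electronic energy and the level B3LYP-D3(BJ)/def2-SVP hold for every barrier here; gaps of 1.0 kcal/mol or less are left uncalled; either member's barrier starts from the separated molecules; the geometries come from the gas phase for both media.

The barriers in the gas phase are 7.0 kcal/mol for the methoxy member and 6.5 kcal/mol for the isopropyl member; with 0.5 kcal/mol between the two, the barriers are too close to call.

The methoxy member comes to a barrier of 10.5 kcal/mol in a conductor-like polarizable continuum model of acetonitrile, the isopropyl member to one of 9.3 kcal/mol; between the two lies a gap of 1.2 kcal/mol, the isopropyl member being the lower.

With the change of medium the methoxy member's barrier moves by +3.5 kcal/mol and the isopropyl member's by +2.8 kcal/mol; the gap, the isopropyl member's barrier less the methoxy member's, goes from -0.5 kcal/mol to -1.2 kcal/mol: a move of 0.7 kcal/mol.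

Over 781 counted pairs, made of 884 reactions of this class, barriers move by 1.6 kcal/mol in the median, gaps by 0.3 kcal/mol, each taken without its sign; in eight of ten pairs the gap moves by 0.7 kcal/mol at most; 445 of the pairs have a gap that is called in the gas phase: in the conductor-like model of acetonitrile the order is kept in 388 of these, turned round in 1 and too close to call in 56; the count holds this pair too.

With a further pair of the class in view, what the gap is in the gas phase serves as the estimate in the conductor-like model of acetonitrile, and 0.7 kcal/mol is what eight of ten keep within; the barriers themselves move at least twice as far: 1.6 kcal/mol in the median against 0.3 kcal/mol; none of these numbers says how accurate the continuum model is.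

This pair's gap moves by 0.7 kcal/mol, within the 0.7 kcal/mol that eight of ten keep; and an order that cannot be called in the gas phase is called in the conductor-like model of acetonitrile: the lower barrier is the isopropyl member's.

How often such an estimate holds was counted on some computed cases of the class; for further cases it may hold less often.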